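`CC(C)/[CH:9]=[S+:7]/[O-:8].c1csc([CH:1]=[CH2:6])c1>>CC(C)[C@H:9]1[S:7][O:8][CH2:6][C@@H:1]1c1cccs1`

`CC(C)/[CH:9]=[S+:7]/[O-:8].C1CC1[CH:1]=[CH2:6]>>CC(C)[C@@H:9]1[S:7][O:8][CH2:6][C@H:1]1C1CC1`

The two reactions shown share their class: either one, taken from left to right as drawn, is a 1,3-dipolar cycloaddition of a sulfine (a thiocarbonyl oxide) to an alkene.

One change between the two structures: the group on C1 is a 2-thienyl ring in the 2-thienyl member and a cyclopropyl ring in the cyclopropyl member. Left-hand side, in both: two separate molecules. One is the sulfine, with an isopropyl group on C9, a double bond C9-S7, and O8 on S7; S7 carries the formal plus charge and O8 the formal minus charge. The other is the alkene, with a double bond C1-C6, where C6 is the bare methylene end and C1 carries the changed group. Right-hand side, in both: one neutral molecule, a saturated ring of five atoms running S7, O8, C6, C1, C9 and back to S7. Two bonds are new, C9-C1 and O8-C6, and they close that ring. C9-S7 drops to a single bond, C1-C6 drops to a single bond, and no atom pair bonded on the left is separated on the right. The changed group sits directly on C1, an atom whose bonds change, on both sides of the arrow: on an alkene carbon at left, on a ring carbon next to C9 and C6 at right.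

Reaction energies are ranked with their signs, the more negative being the lower, and not ranked at 1.0 kcal/mol or less apart; either member's reaction energy is a difference between the separate, relaxed molecules of the two sides: right-hand side less left-hand side; the same structures, those optimised in the gas phase, are used in both media; neither the kind of energy nor the level changes: each number is an electronic reaction energy at B3LYP-D3(BJ)/def2-SVP.

For the reaction energy in the gas phase the calculation returns -41.0 kcal/mol for the 2-thienyl member and -43.5 kcal/mol for the cyclopropyl member; the two differ by 2.5 kcal/mol, with the cyclopropyl member the lower.

In a conductor-like polarizable continuum model of acetonitrile, -37.7 kcal/mol is computed as the reaction energy of the 2-thienyl member, -40.1 kcal/mol as that of the cyclopropyl member: the cyclopropyl member is lower in reaction energy by 2.4 kcal/mol.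

On paper, the cyclopropyl member's reaction forwards and the 2-thienyl member's backwards add up to an exchange, whose energy is the cyclopropyl member's reaction energy less the 2-thienyl member's.

The 2-thienyl member's reaction energy shifts by +3.3 kcal/mol between the gas phase and the conductor-like model of acetonitrile; the cyclopropyl member's shifts by +3.4 kcal/mol; with its sign, the difference is -2.5 kcal/mol before and -2.4 kcal/mol after the change, 0.1 kcal/mol apart.

In this class, where 480 pairs of 376 reactions are counted, a pair's difference changes by a median of 0.6 kcal/mol, against 3.4 kcal/mol for a reaction energy alone, both as sizes; in eight pairs out of ten the change is 1.1 kcal/mol or less; for the 374 pairs that can be ranked in the gas phase, the ranking in the conductor-like model of acetonitrile is the same in 338, reversed in none and too close to call in 36; this pair is part of that count.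

On a further pair from this class, the difference in the gas phase is kept as the estimate in the conductor-like model of acetonitrile, with 1.1 kcal/mol either way covering eight cases out of ten; in 338 of the 374 ranked pairs the lower member stays the same; the 0.6 kcal/mol of a difference compares with 3.4 kcal/mol for a reaction energy on its own: at least double; agreement between the two settings is counted; the accuracy of the continuum model is a separate matter.

Carried over unchanged, this pair's difference would be off by 0.1 kcal/mol, within the 1.1 kcal/mol allowed; the ranking is the same both times: the cyclopropyl member lies lower in the gas phase and in the conductor-like model of acetonitrile.

How often such an estimate holds was counted on some computed cases of the class; for further cases it may hold less often.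

A basis as small as def2-SVP describes oxidised sulfur poorly. On the same geometries the more reliable ωB97M-V/def2-TZVP gives gas-phase reaction energies of -33.1 kcal/mol for the 2-thienyl member and -35.2 kcal/mol for the cyclopropyl member.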